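The bonds to be made and broken can be read straight off the reaction as drawn: `Oc1ccc(/[CH:3]=[CH:4]\[CH2:9][O:2][CH:6]=[CH2:8])cc1>>Oc1ccc([C@@H:3]([CH2:8][CH:6]=[O:2])[CH:4]=[CH2:9])cc1`. One bond forms, C8-C3, and one bond breaks, O2-C9. Is that all? Look again at the doubly bonded pairs, and you see four further bonds change their order. C6-O2 rises to a double bond, and so does C9-C4, while C8-C6 drops to a single bond, and so does C4-C3. That makes six bonds changing in the same step.

Where do you find these atoms in the reactant, `[CH2:8]=[CH:6][O:2][CH2:9]/[CH:4]=[CH:3]\c1ccc(O)cc1`? Start at the benzene ring, which carries a hydroxy group para to the side chain. C3 is joined to that ring and doubly bonded to C4. C4 is joined to the methylene carbon C9, and C9 is joined to the ether oxygen O2. O2 is joined to C6, and C6 is doubly bonded to the terminal methylene carbon C8. You are looking at an allyl vinyl ether: C3, C4 and C9 are the allyl part, C6 and C8 are the vinyl part, and O2 links the two.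

What does the product look like? Here it is: `[CH2:9]=[CH:4][C@H:3]([CH2:8][CH:6]=[O:2])c1ccc(O)cc1`. C3 still holds the benzene ring, and it now holds C8 as well. The two ends of the old chain are joined. C8 is a methylene carbon joined to C6, and C6 and O2 now belong to an aldehyde group. C4 and C9 make up a terminal vinyl group on C3. C3 carries four different groups, and the product is drawn with one configuration at that centre.

And what lies between the two? At the saddle point the reacting atoms form a ring of six atoms, C3, C4, C9, O2, C6 and C8, and that ring is a boat. How high is the barrier to reach it?

Each number in a solvent rests on single points at the gas-phase geometries, in electronic energy at B3LYP-D3(BJ)/def2-SVP, and is set against the gas phase; the barrier is counted from the minimum at the reactant end of the path; up to 0.5 kcal/mol counts as about the same. For this rearrangement the calculation gives a barrier of 32.8 kcal/mol in the gas phase. For acetonitrile, the conductor-like model lowers the barrier by 1.7 kcal/mol; SMD lowers it by 1.0 kcal/mol. For toluene, the conductor-like model lowers the barrier by 0.9 kcal/mol; SMD lowers it by 0.5 kcal/mol: the second counts as about the same as in the gas phase. Of the two solvents in the conductor-like model, acetonitrile gives the lower barrier, by 0.8 kcal/mol. Charges are IAO charges. The labelled atoms are the six of the chain as drawn, C3, C4, C9, O2, C6 and C8, and the bonds that change at them are C8-C3, O2-C9, C6-O2, C9-C4, C8-C6 and C4-C3. Signs aside, the labelled atoms bear 0.18 e more charge at the transition state than at the reactant end of the path. In every 100 steps computed alike whose labelled atoms bear over 0.10 e more charge, signs aside, at the transition state, acetonitrile in the conductor-like model lowers the barrier in 64, raises it in 15 and leaves it about the same in 21: this step belongs to the 64 with the lower barrier; in SMD acetonitrile lowers this step's barrier.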